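Look at the groups on the reacting atoms in this drawing: `N#C/[CH:4]=[CH:8]/[CH:1]=[CH2:9].c1ccc([C:3](c2ccccc2)=[S:2])cc1>>N#C[C@@H:4]1[CH:8]=[CH:1][CH2:9][C:3](c2ccccc2)(c2ccccc2)[S:2]1`. As drawn, from left to right, this step is a hetero-Diels-Alder reaction of a diene with a thiocarbonyl compound.

Start on the left. That molecule is an open chain of four carbons, C4, C8, C1 and C9, with a double bond between C4 and C8, a single bond between C8 and C1, and a double bond between C1 and C9. What sits on C4? A cyano group and one hydrogen. C8 and C1 carry one hydrogen each, and C9 is a methylene end with two hydrogens. And the other molecule? It is the thiocarbonyl compound: S2 is double-bonded to C3, C3 carries two phenyl rings, and S2 carries no further group.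

On the right stands a single molecule, made from both of these. It holds a ring of six atoms, one sulfur and five carbons. Which bonds are new? Two: C9-C3 forms, and C4-S2 forms. Does any link between two atoms break? As drawn, none does. What happens to the old double bonds? C3-S2 drops to a single bond. C9-C1 drops to a single bond, and so does C8-C4, while C1-C8 rises to a double bond.

What does each reacting atom carry on the right? C3 holds S2, C9 and both phenyl rings. C4 holds S2, C8, the cyano group and its hydrogen, and it is drawn as a stereocentre of one configuration. C9 is a ring methylene between C1 and C3.

The geometries come from B3LYP-D3(BJ)/def2-SVP and stay the same at both levels; the energies are electronic, in the gas phase; reaction energies are differences between the separate, relaxed molecules of the two sides. The reaction energy of this step is -9.6 kcal/mol at B3LYP/def2-SVP, -25.1 kcal/mol at B3LYP-D3(BJ)/def2-SVP; the shift is -15.5 kcal/mol. Within the class, over 160 counted steps, the shift has its median at -11.5 kcal/mol; -14.2 kcal/mol to -7.9 kcal/mol holds eight of ten; this step is among those counted and lies under that span. For a further step of this class, the estimate of the reaction energy at B3LYP-D3(BJ)/def2-SVP is the value at B3LYP/def2-SVP less 11.5 kcal/mol, with a margin of 3.6 kcal/mol, as far as that span reaches from the median; that margin is on the change of level alone. Worked on this step, -9.6 kcal/mol less 11.5 kcal/mol makes -21.1 kcal/mol; the calculation at B3LYP-D3(BJ)/def2-SVP has -25.1 kcal/mol, a gap of 4.0 kcal/mol, outside the margin; taken over unchanged, the value at B3LYP/def2-SVP would lie 15.5 kcal/mol from the one at B3LYP-D3(BJ)/def2-SVP.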